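Groups first, read straight off the drawing `COC[C@@H](C)[CH:4]=[O+:1][BH-:6](C)C`: B6 carries two methyl groups and H6, and its fourth bond goes to O1. O1 is double-bonded to C4, with a formal plus charge on O1 and a formal minus charge on B6. C4 is a formyl carbon: it bears one hydrogen, and its remaining bond goes to a saturated stereocentre. That neighbouring carbon carries a hydrogen, a methyl group and a methylene with a methoxy group on it. The whole molecule is the Lewis adduct of this aldehyde, bound through its carbonyl oxygen, and dimethylborane. In the step, H6 passes from boron to carbon: B6-H6 breaks, H6-C4 forms, and C4-O1 drops to a single bond. New in the product `COC[C@@H](C)[CH2:4][O:1][B:6](C)C`: C4 is a methylene carrying the former H6, and B6 is a neutral boron with three bonds, to O1 and the two methyl groups, with both formal charges gone.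

Of this reaction's class 37 reactions are computed by us and summarised on a card (the numbers of one class's reactions, counted together); each is, as drawn, a hydride shift from boron to carbon in the Lewis adduct of a borane and a carbonyl compound; without exception they start from the adduct of an aldehyde whose formyl group stands on a saturated carbon, and borane or dimethylborane, and have their barrier counted from that adduct, not from the free reactants. At ωB97M-V/def2-TZVP//B3LYP-D3(BJ)/def2-SVP in the gas phase, all energies are electronic; a barrier counts from the minimum at the reactant end of the path. The barriers on the card centre on a median of 13.3 kcal/mol and, for eight of ten, stay between 11.0 kcal/mol and 14.1 kcal/mol. Estimating each member by the median of all the others gives a mean absolute error of 0.9 kcal/mol, and 86% of the members come out within two kcal/mol. The other members' median gives this reaction 13.3 kcal/mol. Computed for this reaction itself, the barrier is 11.4 kcal/mol. Against the card's middle eight tenths this barrier lies inside the span. The estimate stands 1.9 kcal/mol too high, which is larger than the 0.9 kcal/mol that the card errs by on the mean. At the saddle point, H6-C4: between 1.94 Å and 2.12 Å in eight of ten of the card's reactions, 2.08 Å by the card's estimate, 1.96 Å in the calculation; B6-H6: between 1.24 Å and 1.26 Å in eight of ten of the card's reactions, 1.24 Å by the card's estimate, 1.26 Å in the calculation.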